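Which groups sit on the reacting atoms of this step, and how do I follow it from the structures to the energies?

Start by writing the reaction down as drawn: `N#Cc1cccc([C:2]#[N+:8][O-:7])c1.C[C:6]#[C:9]C=O>>C[c:6]1[o:7][n:8][c:2](-c2cccc(C#N)c2)[c:9]1C=O`. Read the left side atom by atom. In the molecule with the benzene ring, C2 carries that ring, which also holds a cyano group. The cyano group appears unchanged on the right. C2 is joined by a triple bond to N8, and N8 is joined to O7. N8 carries a formal positive charge and O7 a formal negative one. In the other molecule, C6 and C9 share a triple bond. C6 carries a methyl group, and C9 carries an aldehyde group.

Now the right side. The atoms C2, N8, O7, C6 and C9 stand in one five-membered ring, and every group has stayed on its carbon: the benzene ring on C2, the methyl group on C6, the aldehyde group on C9. So two bonds form, C2-C9 and O7-C6. In the ring, O7 lies between N8 and C6, and C9 lies between C2 and C6. As drawn, from left to right, this step is a 1,3-dipolar cycloaddition of a nitrile oxide to an alkyne.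

From here on the numbers come from the calculation. Energies are given in electronic energy at B3LYP-D3(BJ)/def2-SVP in the gas phase and a barrier is counted from the complex of the two partners, unless something else is named. By bond order is meant the Wiberg bond order in the IAO basis, by charge the IAO charge. The step has a transition state whose reacting atoms form a ring of five atoms: C2, N8, O7, C6 and C9. The path runs in one stage.

Take the pair C2 and C9 and the pair O7 and C6 as your guide: the point at 25% of the stretch of the path in which the bonds change has an electronic energy at B3LYP-D3(BJ)/def2-SVP in the gas phase of 17.4 kcal/mol above the complex of the two partners, with 2.35 Å for C2-C9 (bond order 0.19), 2.22 Å for O7-C6 (0.20). Where does the transition state lie? The transition state comes at 28% of the stretch of the path in which the bonds change. How high is the climb to it? The calculation gives a barrier that comes to 17.5 kcal/mol above the complex of the two partners, in electronic energy at B3LYP-D3(BJ)/def2-SVP in the gas phase. Beside it stands a barrier that comes to 18.4 kcal/mol above the complex of the two partners, in electronic energy at ωB97M-V/def2-TZVP//B3LYP-D3(BJ)/def2-SVP in the gas phase. How far have the bond changes come there? Judged by how far the bond changes have come at the transition state, 20% on average (under 40% early, over 60% late), the transition state is early; the per cent of the stretch says where it lies on the way, which is another measure.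

Then turn back to C2-C9 and O7-C6: the point at 51% of the stretch of the path in which the bonds change has an electronic energy at B3LYP-D3(BJ)/def2-SVP in the gas phase of 9.4 kcal/mol above the complex of the two partners, with 2.04 Å for C2-C9 (bond order 0.56), 1.96 Å for O7-C6 (0.50). At 51% of that stretch the path is not yet at its end: the energy there lies 84.0 kcal/mol above the minimum at the product end of the path. The step carries a -74.6 kcal/mol reaction energy between the minima at the two ends of the path, in electronic energy at B3LYP-D3(BJ)/def2-SVP in the gas phase.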